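Start with what sits on and next to the reacting atoms in the reaction as drawn: `[CH:7]#[N+:1][CH2-:4].CO/[CH:8]=[CH:5]/[N+](=O)[O-]>>CO[C@H:8]1[CH2:4][N:1]=[CH:7][C@@H:5]1[N+](=O)[O-]`.

The step drawn here, read from left to right, is a 1,3-dipolar cycloaddition of a nitrile ylide to an alkene.

What do you have on the left? The first molecule, `[CH:7]#[N+:1][CH2-:4]`, is a chain of three heavy atoms: C7, N1 and C4. C7 is one end of the chain; it bears one hydrogen and is joined to N1 by a triple bond. N1 carries a formal plus charge and bears no hydrogen. C4 is the other end, a methylene carbon with a formal minus charge, joined to N1 by a single bond.

And the second molecule? `CO/[CH:8]=[CH:5]/[N+](=O)[O-]` is an alkene whose two double-bonded carbons are C8 and C5, each bearing one hydrogen. C8 carries a methoxy group through its oxygen, C5 carries a nitro group through its nitrogen, and the two groups are drawn trans across the double bond.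

Which atoms become bonded? Read the labels across the arrow. C7-C5 forms, joining the end carbon with its hydrogen to the carbon with the nitro group. C4-C8 forms, joining the methylene carbon to the carbon with the methoxy group. C5-C8 drops to a single bond.

What is new in the product, `CO[C@H:8]1[CH2:4][N:1]=[CH:7][C@@H:5]1[N+](=O)[O-]`? It holds a five-membered ring, closed by those two new bonds. The ring's one double bond joins N1 and C7, where the triple bond stood, and the formal charges on N1 and C4 are gone. C8 and C5 are stereocentres as drawn.

In this class two molecules meet at the saddle point; level, geometries and harmonic frequencies: B3LYP-D3(BJ)/def2-SVP, gas phase; both barriers count from the separated molecules.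

Vibrations keep half a quantum each even at absolute zero: the zero-point energy; its change on the way to the saddle point goes into the barrier.

This reaction's barrier: 4.5 kcal/mol in electronic energy, 5.8 kcal/mol with zero-point energy; the correction is +1.3 kcal/mol.

104 reactions of the class are counted: their median correction is +1.4 kcal/mol, and four of five run from +1.0 kcal/mol to +1.6 kcal/mol.

Among these reactions a correction of +1.4 kcal/mol brought the electronic barrier to the one with zero-point energy, within a margin of 0.4 kcal/mol, in at least four cases in five.

For this reaction the sum is 5.9 kcal/mol, the computed barrier 5.8 kcal/mol: a gap of 0.1 kcal/mol, inside the margin.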